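A: Start with the structure, `C[C:8](=O)[N:9](O)[C:4](O)=[O:2]`. N9 carries three groups: a hydroxyl group, the acetyl carbon C8, and the carboxyl carbon C4. C8 bears a methyl group and its own carbonyl oxygen. C4 bears a hydroxyl group and the carbonyl oxygen O2.

B: And the product?

A: `C[C:8](=O)[O:2]/[C:4](O)=[N:9]/O`. The acetyl group has moved from nitrogen to oxygen. C8-O2 forms and N9-C8 breaks. As drawn, N9-C4 rises to a double bond and C4-O2 drops to a single bond.

B: So the methyl group, the acetyl oxygen and both hydroxyl groups keep their places. Which atoms take part at the saddle point?

A: C8, N9, C4 and O2. At the saddle point the reacting atoms form a ring of four atoms.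

B: Where do the geometries come from?

A: The saddle point and the minima on both sides were optimised at B3LYP-D3(BJ)/def2-SVP. Every other level is a single point on those structures.

B: Then the open questions. How high is the barrier at the level of the geometries? What do the other levels make of it? Where does the product end lie against the reactant end?

A: The convention comes before any energy: unless something else is named, an energy here is an electronic energy at B3LYP-D3(BJ)/def2-SVP in the gas phase, and a barrier is counted from the minimum at the reactant end of the path.

B: Now the barriers.

A: The calculation gives them side by side: with the saddle point and the minima on both sides kept as optimised at B3LYP-D3(BJ)/def2-SVP, the barrier in electronic energy above the minimum at the reactant end of the path in the gas phase comes to 35.1 kcal/mol at B3LYP/def2-SVP, 35.2 kcal/mol at M06-2X/def2-TZVP, 33.1 kcal/mol at ωB97M-V/def2-TZVP and 35.1 kcal/mol at B3LYP-D3(BJ)/def2-SVP.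

B: And the reaction energies, level by level?

A: At the level of the geometries the calculation gives a reaction energy of 13.2 kcal/mol in electronic energy between the minima at the two ends of the path at B3LYP-D3(BJ)/def2-SVP in the gas phase. With the dispersion term left out it gives a reaction energy of 12.8 kcal/mol in electronic energy between the minima at the two ends of the path at B3LYP/def2-SVP//B3LYP-D3(BJ)/def2-SVP in the gas phase.

B: The two other functionals?

A: One single point gives a reaction energy of 9.2 kcal/mol in electronic energy between the minima at the two ends of the path at M06-2X/def2-TZVP//B3LYP-D3(BJ)/def2-SVP in the gas phase. The other gives a reaction energy of 9.8 kcal/mol in electronic energy between the minima at the two ends of the path at ωB97M-V/def2-TZVP//B3LYP-D3(BJ)/def2-SVP in the gas phase.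

B: Back to the barrier. What does the dispersion term do to it?

A: According to the calculation, at B3LYP-D3(BJ)/def2-SVP, in electronic energy, the D3(BJ) dispersion term moves the barrier, counted from the minimum at the reactant end of the path, by 0.0 kcal/mol, which counts as about the same.

B: Then the shifts against the level of the geometries, in the same order.

A: For the one functional, going from B3LYP-D3(BJ)/def2-SVP to M06-2X/def2-TZVP//B3LYP-D3(BJ)/def2-SVP, in electronic energy in the gas phase, moves the barrier, counted from the minimum at the reactant end of the path, by 0.1 kcal/mol, which counts as about the same.

B: And for the other?

A: There, going from B3LYP-D3(BJ)/def2-SVP to ωB97M-V/def2-TZVP//B3LYP-D3(BJ)/def2-SVP, in electronic energy in the gas phase, lowers the barrier, counted from the minimum at the reactant end of the path, by 2.0 kcal/mol.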